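What sits on the reacting atoms, before any energy is asked for? In `CC(C)(C)[N:3]=[N+:1]=[N-:9]` a tert-butyl group stands on N3, and N9 is the bare terminal nitrogen. In `CN(C)[CH:5]=[CH2:6]` a dimethylamino group stands on C5, and C6 is a methylene end. The whole step is drawn as `CC(C)(C)[N:3]=[N+:1]=[N-:9].CN(C)[CH:5]=[CH2:6]>>CN(C)[C@H:5]1[N:3](C(C)(C)C)[N:1]=[N:9][CH2:6]1`.

As drawn, from left to right, this step is a 1,3-dipolar cycloaddition of an azide to an alkene.

Two bonds form, N3-C5 and N9-C6, and the drawn product holds a five-membered ring. What could be guessed from this alone? The forecaster reasoned that the dimethylamino group would push electron density onto C6, and that N9 would be the electrophilic end of the azide. It expected this match to lower the barrier against an unactivated alkene. The tert-butyl group on N3 was thought to offset part of that gain. The forecaster reasoned that trading two pi bonds for two new carbon-nitrogen bonds should release energy, and that the tert-butyl group and the lost conjugation of the amino group would trim the release.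

How high is the barrier, and measured from where? Unless something else is named, barriers are counted from the separated molecules and given in electronic energy, in the gas phase, at ωB97M-V/def2-TZVP//B3LYP-D3(BJ)/def2-SVP. The calculation places the saddle point at a 17.0 kcal/mol barrier at ωB97M-V/def2-TZVP//B3LYP-D3(BJ)/def2-SVP in the gas phase, in electronic energy, above the separated molecules. The blind forecast of 15.0 kcal/mol for the barrier in electronic energy above the separated molecules at ωB97M-V/def2-TZVP//B3LYP-D3(BJ)/def2-SVP in the gas phase lies 2.0 kcal/mol under the calculated value and counts as a hit.

What do the nuclei contribute? Zero-point energy leads to an 18.1 kcal/mol barrier at ωB97M-V/def2-TZVP//B3LYP-D3(BJ)/def2-SVP in the gas phase, in electronic energy with zero-point energy, above the separated molecules. Enthalpy leads to a 17.6 kcal/mol barrier at ωB97M-V/def2-TZVP//B3LYP-D3(BJ)/def2-SVP in the gas phase, in enthalpy, above the separated molecules. Free energy, the next kind to test, comes to a 30.4 kcal/mol barrier at ωB97M-V/def2-TZVP//B3LYP-D3(BJ)/def2-SVP in the gas phase, in free energy (harmonic, 1 atm), above the separated molecules.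

What of the soft vibrations? The treatment of low modes after Grimme gives each vibration an entropy between that of a harmonic oscillator and that of a free rotor, closer to the rotor the softer the vibration, while zero-point energy and enthalpy stay harmonic. That treatment yields a 31.3 kcal/mol barrier at ωB97M-V/def2-TZVP//B3LYP-D3(BJ)/def2-SVP in the gas phase, in free energy (low modes after Grimme, 1 atm), above the separated molecules.

Which standard state is meant also has to be known. The harmonic figure then reads as a 28.5 kcal/mol barrier at ωB97M-V/def2-TZVP//B3LYP-D3(BJ)/def2-SVP in the gas phase, in free energy (harmonic, 1 M), above the separated molecules. Its low-mode partner is a 29.4 kcal/mol barrier at ωB97M-V/def2-TZVP//B3LYP-D3(BJ)/def2-SVP in the gas phase, in free energy (low modes after Grimme, 1 M), above the separated molecules.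

Does the method matter on fixed geometries? Level after level on the same structures (the saddle point and the minima on both sides, from B3LYP-D3(BJ)/def2-SVP), the barrier in electronic energy above the separated molecules in the gas phase reads 10.9 kcal/mol at B3LYP-D3(BJ)/def2-SVP, 14.5 kcal/mol at B3LYP-D3(BJ)/def2-TZVP, 10.8 kcal/mol at PBE0-D3(BJ)/def2-SVP and 17.0 kcal/mol at ωB97M-V/def2-TZVP. In electronic energy in the gas phase, the change from B3LYP-D3(BJ)/def2-SVP to B3LYP-D3(BJ)/def2-TZVP//B3LYP-D3(BJ)/def2-SVP raises the barrier, counted from the separated molecules, by 3.6 kcal/mol. In electronic energy in the gas phase, the change from B3LYP-D3(BJ)/def2-SVP to PBE0-D3(BJ)/def2-SVP//B3LYP-D3(BJ)/def2-SVP moves the barrier, counted from the separated molecules, by 0.1 kcal/mol: the two values count as about the same.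

And a continuum around the molecules? Acetonitrile comes first: the barrier, counted from the separated molecules, moves by 0.3 kcal/mol on the way from the gas phase into a conductor-like polarizable continuum model of acetonitrile, at B3LYP-D3(BJ)/def2-SVP, in electronic energy: the two values count as about the same. For its second model, the barrier, counted from the separated molecules, falls by 1.7 kcal/mol on the way from the gas phase into the SMD (solvation model based on density) continuum model of acetonitrile, at B3LYP-D3(BJ)/def2-SVP, in electronic energy. Toluene is next: the barrier, counted from the separated molecules, moves by 0.0 kcal/mol on the way from the gas phase into a conductor-like polarizable continuum model of toluene, at B3LYP-D3(BJ)/def2-SVP, in electronic energy: the two values count as about the same. For its second model, the barrier, counted from the separated molecules, falls by 1.2 kcal/mol on the way from the gas phase into the SMD (solvation model based on density) continuum model of toluene, at B3LYP-D3(BJ)/def2-SVP, in electronic energy.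

Where does the step lead? The path ends with a -16.0 kcal/mol reaction energy at B3LYP-D3(BJ)/def2-SVP in the gas phase, in electronic energy, between the minima at the two ends of the path. Its ends also show a -20.5 kcal/mol reaction energy at ωB97M-V/def2-TZVP//B3LYP-D3(BJ)/def2-SVP in the gas phase, in electronic energy, between the minima at the two ends of the path. The relaxed molecules give a -25.3 kcal/mol reaction energy at ωB97M-V/def2-TZVP//B3LYP-D3(BJ)/def2-SVP in the gas phase, in electronic energy, between the separate, relaxed molecules of the two sides. The blind forecast of -32.0 kcal/mol for the reaction energy in electronic energy between the separate, relaxed molecules of the two sides at ωB97M-V/def2-TZVP//B3LYP-D3(BJ)/def2-SVP in the gas phase lies 6.7 kcal/mol under the calculated value.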